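How high is the barrier of this step at each level of theory, and how far does each level stand from the level of the geometry?

On the left of `N#CC[N:7]=[N+:3]=[N-:9].COC(OC)[C:1]#[CH:5]>>COC(OC)[c:1]1[n:9][n:3][n:7](CC#N)[cH:5]1`, a cyanomethyl group sits on N7, the end of the azide chain N7, N3, N9, while N9 is the other end and bears the formal negative charge. On the alkyne, C1 carries the dimethoxymethyl group and C5 carries a hydrogen. The product joins N7 to C5 and N9 to C1, so two bonds form, N7-C5 and N9-C1, and a five-membered ring closes with both groups still in place. The step drawn here, read from left to right, is a 1,3-dipolar cycloaddition of an azide to an alkyne.

At the saddle point the reacting atoms form a ring of five atoms. The saddle point and the minima on both sides were optimised at B3LYP-D3(BJ)/def2-SVP, and every other level is a single point on those geometries. How high is the barrier at that level? What does each other level give on the same structures?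

Here the level is B3LYP-D3(BJ)/def2-SVP in the gas phase, energies are told in electronic energy and a barrier is measured from the separated molecules, save where something else is named. For this step the calculation finds a 12.5 kcal/mol barrier at B3LYP-D3(BJ)/def2-SVP in the gas phase, in electronic energy, above the separated molecules. Next comes the same basis set with the dispersion term removed, and that single point has a 17.9 kcal/mol barrier at B3LYP/def2-SVP//B3LYP-D3(BJ)/def2-SVP in the gas phase, in electronic energy, above the separated molecules. A change of basis set with the dispersion term kept gives an 11.6 kcal/mol barrier at B3LYP-D3(BJ)/6-31G(d)//B3LYP-D3(BJ)/def2-SVP in the gas phase, in electronic energy, above the separated molecules. Another functional on that basis set comes out with a 16.6 kcal/mol barrier at M06-2X/6-31G(d)//B3LYP-D3(BJ)/def2-SVP in the gas phase, in electronic energy, above the separated molecules. A third functional, on the basis set of the geometry, yields a 16.6 kcal/mol barrier at ωB97X-D/def2-SVP//B3LYP-D3(BJ)/def2-SVP in the gas phase, in electronic energy, above the separated molecules.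

Now the reaction energies, in the same order of levels. The level of the geometry has a reaction energy of -77.8 kcal/mol at B3LYP-D3(BJ)/def2-SVP in the gas phase, in electronic energy, between the separate, relaxed molecules of the two sides. With the dispersion term removed, the single point stands at a reaction energy of -72.1 kcal/mol at B3LYP/def2-SVP//B3LYP-D3(BJ)/def2-SVP in the gas phase, in electronic energy, between the separate, relaxed molecules of the two sides. The change of basis set gives a reaction energy of -78.4 kcal/mol at B3LYP-D3(BJ)/6-31G(d)//B3LYP-D3(BJ)/def2-SVP in the gas phase, in electronic energy, between the separate, relaxed molecules of the two sides. The second functional comes out with a reaction energy of -82.4 kcal/mol at M06-2X/6-31G(d)//B3LYP-D3(BJ)/def2-SVP in the gas phase, in electronic energy, between the separate, relaxed molecules of the two sides. The third yields a reaction energy of -84.6 kcal/mol at ωB97X-D/def2-SVP//B3LYP-D3(BJ)/def2-SVP in the gas phase, in electronic energy, between the separate, relaxed molecules of the two sides.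

What remains is each barrier against the level of the geometry. For the dispersion term, at B3LYP-D3(BJ)/def2-SVP, in electronic energy, the D3(BJ) dispersion term lowers the barrier, counted from the separated molecules, by 5.4 kcal/mol. For the change of basis set, set against B3LYP-D3(BJ)/def2-SVP, B3LYP-D3(BJ)/6-31G(d)//B3LYP-D3(BJ)/def2-SVP moves the barrier, counted from the separated molecules, by 0.9 kcal/mol: the two values count as about the same; both barriers are in electronic energy in the gas phase. For the second functional, set against B3LYP-D3(BJ)/def2-SVP, M06-2X/6-31G(d)//B3LYP-D3(BJ)/def2-SVP raises the barrier, counted from the separated molecules, by 4.1 kcal/mol; both barriers are in electronic energy in the gas phase. For the third, set against B3LYP-D3(BJ)/def2-SVP, ωB97X-D/def2-SVP//B3LYP-D3(BJ)/def2-SVP raises the barrier, counted from the separated molecules, by 4.1 kcal/mol; both barriers are in electronic energy in the gas phase. Outside that comparison, ωB97M-V/def2-TZVP, which benchmarks usually find more accurate, gives this step a barrier of 18.2 kcal/mol and a reaction energy of -76.9 kcal/mol on the same geometries.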